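How many ways can `C=C/C=C/Cl` and `CC(C)=CC=O` join up, and how do those ways compare?

Begin with what the drawing shows. In the diene `Cl/[CH:6]=[CH:4]/[CH:9]=[CH2:5]` the chlorine sits on C6, at one end of the four-carbon chain, and the other end, C5, is a methylene end. In the dienophile `C[C:8](C)=[CH:1]C=O` the double bond runs between C8, which carries two methyl groups, and C1, which carries the formyl group.

Each end of the diene has to bond to one carbon of the dienophile, and there are two pairings. One makes C5-C1 and C6-C8, as in `Cl/[CH:6]=[CH:4]/[CH:9]=[CH2:5].C[C:8](C)=[CH:1]C=O>>C[C:8]1(C)[C@@H:6](Cl)[CH:4]=[CH:9][CH2:5][C@@H:1]1C=O`. These are the meta paths, and the carbon with the chlorine becomes bonded to the carbon with the two methyl groups. The other makes C5-C8 and C6-C1, as in `Cl/[CH:6]=[CH:4]/[CH:9]=[CH2:5].C[C:8](C)=[CH:1]C=O>>C[C:8]1(C)[CH2:5][CH:9]=[CH:4][C@@H:6](Cl)[C@H:1]1C=O`. These are the ortho paths, and the carbon with the chlorine becomes bonded to the carbon with the formyl group.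

Each pairing goes by two names, endo and exo, with the formyl group as the reference: in endo it points towards the diene's two inner carbons, in exo away from them. That gives four paths and four products: exo meta `CC1(C)[C@@H](Cl)C=CC[C@@H]1C=O`, endo ortho `CC1(C)CC=C[C@@H](Cl)[C@H]1C=O`, endo meta `CC1(C)[C@H](C=O)CC=C[C@@H]1Cl` and exo ortho `CC1(C)CC=C[C@@H](Cl)[C@@H]1C=O`.

A word on terms: by bond order is meant the Wiberg bond order in the IAO basis, by charge the IAO charge, at B3LYP-D3(BJ)/def2-SVP. All four paths close a ring of six atoms. In each of them C9-C4 rises to a double bond, while C5-C9, C4-C6 and C1-C8 drop to a single bond.

Three questions stay open. How far has each new bond come at each transition state? How high is each barrier? And can the four paths be told apart?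

Start with the meta pairing, where the calculation finds C5-C1 at 2.26 Å and C6-C8 at 2.24 Å at the transition state of the exo meta path, and beside it C5-C1 at 2.26 Å and C6-C8 at 2.24 Å at the transition state of the endo meta path. For the ortho pairing the optimised structures have C5-C8 at 2.04 Å and C6-C1 at 2.47 Å at the transition state of the endo ortho path, and C5-C8 at 2.05 Å and C6-C1 at 2.48 Å at the transition state of the exo ortho path.

Now the energies: here the level is ωB97M-V/def2-TZVP//B3LYP-D3(BJ)/def2-SVP in the gas phase, energies are told in electronic energy and a barrier is measured from the separated molecules, save where something else is named. In rising order of the barrier in electronic energy above the separated molecules at ωB97M-V/def2-TZVP//B3LYP-D3(BJ)/def2-SVP in the gas phase: the exo ortho path, 20.9 kcal/mol, and the endo ortho path, 21.2 kcal/mol, and the endo meta path, 21.3 kcal/mol, and the exo meta path, 21.5 kcal/mol, about the same. Looking at the two paths of the ortho pairing, the barrier in electronic energy above the separated molecules at ωB97M-V/def2-TZVP//B3LYP-D3(BJ)/def2-SVP in the gas phase of the endo ortho path and that of the exo ortho path lie 0.3 kcal/mol apart, which counts as about the same. The exo ortho path and the endo ortho path lie too close to name a winner. The whole series covers a range of 0.6 kcal/mol between the lowest and the highest value of the barrier in electronic energy above the separated molecules at ωB97M-V/def2-TZVP//B3LYP-D3(BJ)/def2-SVP in the gas phase in the series.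

Where do the transition states differ? Look at the new bonds. In the meta pairing, at the transition state of the exo meta path, C6-C8 and C5-C1 are about equally far along, and C6-C8 and C5-C1 are about equally far along at the transition state of the endo meta path. In the ortho pairing, at the transition state of the exo ortho path, C6-C1 is less advanced than C5-C8, and at the transition state of the endo ortho path, C5-C8 is further along than C6-C1. As for the place on the path, the transition state is early in all four paths.

The two dienophile carbons can be set side by side as well. The exo meta structure has C8 with a charge of 0.07 e at the transition state of the exo meta path and C1 with a charge of -0.20 e. The exo ortho structure has C8 with a charge of 0.08 e at the transition state of the exo ortho path and C1 with a charge of -0.21 e.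

Last, the products. For the first pairing the calculation gives a reaction energy of -43.6 kcal/mol in electronic energy between the separate, relaxed molecules of the two sides at ωB97M-V/def2-TZVP//B3LYP-D3(BJ)/def2-SVP in the gas phase on the exo meta path. Beside it stands a reaction energy of -42.2 kcal/mol in electronic energy between the separate, relaxed molecules of the two sides at ωB97M-V/def2-TZVP//B3LYP-D3(BJ)/def2-SVP in the gas phase on the endo meta path. The other pairing has a reaction energy of -42.3 kcal/mol in electronic energy between the separate, relaxed molecules of the two sides at ωB97M-V/def2-TZVP//B3LYP-D3(BJ)/def2-SVP in the gas phase on the endo ortho path. With that comes a reaction energy of -43.1 kcal/mol in electronic energy between the separate, relaxed molecules of the two sides at ωB97M-V/def2-TZVP//B3LYP-D3(BJ)/def2-SVP in the gas phase on the exo ortho path.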